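Let us begin with what the forecaster could see: the structures, the list of bonds that change, the level of calculation and the medium, and not one number from the calculation itself. We put the same thing on the board: `C=C(C)[N:5]([NH2:4])[CH:1](C)[O:9]C>>[H]/[N:4]=[N+:5](\C(=C)C)[CH-:1]C.C[OH:9]`.

On the left we read a nitrogen, N5, carrying three groups: an isopropenyl group, the amino nitrogen N4, and the carbon C1. C1 bears a methyl group and a methoxy oxygen, O9, and one of the two hydrogens on N4 is named H4. On the right we have methanol, with the former H4 now on O9, and a second product in which the two nitrogens share a double bond, with a plus on N5 and a minus on C1. So the drawing asks for three events: C1-O9 breaks, N4-H4 breaks, and O9-H4 forms. No other molecule is drawn on either side.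

Now we follow the forecaster. It reasoned that the hydrogen would move from N4 to O9 in the same motion that broke the carbon-oxygen bond. The forecaster argued that the charged product would be a costly dipole next to the neutral reactant. It expected the lone pair on N5 to push toward C1 as the oxygen left. The forecaster judged that the isopropenyl group and the methyl group on C1 would help only a little. The forecaster inferred that the transition state should look like the product, with the carbon-oxygen bond largely broken and the nitrogen-hydrogen bond considerably stretched. The forecaster argued that a cyclic path for the hydrogen should add further to the barrier. The forecaster guessed a value for the barrier and a distance each for C1-O9 and N4-H4. The forecaster concluded that the saddle point would be late.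

We turn to the computed profile. Unless something else is named, an energy here is an electronic energy at ωB97M-V/def2-TZVP on geometries from B3LYP-D3(BJ)/def2-SVP in the gas phase, and a barrier is counted from the minimum at the reactant end of the path. The climb for this step comes out as a barrier of 50.2 kcal/mol in electronic energy above the minimum at the reactant end of the path at ωB97M-V/def2-TZVP//B3LYP-D3(BJ)/def2-SVP in the gas phase. The blind forecast of 40.0 kcal/mol for the barrier in electronic energy above the minimum at the reactant end of the path at ωB97M-V/def2-TZVP//B3LYP-D3(BJ)/def2-SVP in the gas phase was 10.2 kcal/mol too low. Next on the board goes a reaction energy in electronic energy between the minima at the two ends of the path at ωB97M-V/def2-TZVP//B3LYP-D3(BJ)/def2-SVP in the gas phase that comes to 26.9 kcal/mol.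

Now the geometry, one bond at a time. For the bond leaving carbon we write down C1-O9 measuring 1.43 Å at the reactant end of the path, and beside it C1-O9 measuring 2.50 Å at the transition state. The forecast of 2.05 Å for C1-O9 was 0.45 Å too short. We move across the board to the bond that gives up the hydrogen. There the calculation has N4-H4 measuring 1.02 Å at the reactant end of the path, and beside it N4-H4 measuring 1.11 Å at the transition state. The forecast of 1.30 Å for N4-H4 was 0.19 Å too long. On the oxygen side, the new bond appears as O9-H4 measuring 1.54 Å, and then as O9-H4 measuring 0.99 Å at the product end of the path.

Next we leave distances for electrons: the bond orders are of Wiberg's kind, in the IAO basis and the charges are IAO charges, at B3LYP-D3(BJ)/def2-SVP. In one column we write C1-O9 with a bond order of 0.15 at the transition state, N4-H4 with a bond order of 0.68 and O9-H4 with a bond order of 0.23. Beside them goes C1-N5 with a bond order of 1.56.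

Let us look at two atoms as well. For the departing oxygen we have -0.40 e on O9 at the reactant end of the path, then -0.70 e on O9 at the transition state. For the carbon it leaves we have 0.20 e on C1 at the reactant end of the path, then 0.10 e on C1 at the transition state.

How far has each bond come? C1-O9 has made 85% of its change in bond order. N4-H4 has made 30% of its change in bond order. O9-H4 has made 31% of its change in bond order. As for the sequence, along the path the bonds change in one stage. Along the path C1-O9 changes before N4-H4, and along the path O9-H4 and N4-H4 change together.

Where does this leave the saddle point on the path? The three forming and breaking bonds have made 49% of their change in bond order on average at the transition state. The blind forecast that the transition state would be late does not hold: the saddle point is central.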